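Put yourself in the forecaster's seat, with nothing but two drawings in front of you. The forecaster thought at once of a cycloaddition of a five-membered ring diene to the carbon-carbon double bond of an enal that carries a methoxy group. Let me give you the names that we will keep from now on: partner A is `Cl[C:9]1=[CH:8][CH:2]=[CH:5]C1`, which bears C2, C5, C8 and C9, and partner B is `CO/[CH:6]=[CH:4]/C=O`, which bears C4 and C6.

Look at what the drawings alone tell you. In partner A the chlorine stands on C9, while C5, the other end of the diene, carries only hydrogen. In partner B the methoxy group stands on C6 and the aldehyde group on C4. Two new bonds are needed: C9-C4 forms, and C5-C6 forms. C9-C8 drops to a single bond, C2-C5 drops to a single bond and C4-C6 drops to a single bond, while C8-C2 rises to a double bond. The reacting atoms make a ring of six at the saddle point, and the approach studied is the exo one, with the enal s-cis.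

How did the forecaster get from there to a barrier? The forecaster reasoned that the methoxy group pushes electron density into the alkene while the aldehyde group pulls it out. It reasoned that this pairing should damp the electrophilic character of the alkene, so the barrier should lie somewhat above that of a plain enal with the same kind of diene. The exo approach, it thought, would give up a small stabilisation.

And the two new bonds? The forecaster argued that chlorine should make C9 less accessible and slightly less nucleophilic, and that bonding there would create a quaternary carbon. It therefore expected unequal bonds, with C5-C6 the shorter and further advanced and C9-C4 the longer and lagging. Both were expected to stay beyond the length of a finished single bond, and the forecaster judged that the diene would keep much of its starting geometry while the new ring was partly made. On the look of the saddle point the forecaster concluded that it would be central.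

Now to the calculation, beginning with geometry. Take the bond at the chlorinated carbon: the optimised saddle point has C9-C4 measuring 2.51 Å at the transition state, and the forecast of 2.40 Å for C9-C4 is 0.11 Å shorter than the calculated value and counts as a hit. What about the unsubstituted end of the diene? There you find C5-C6 measuring 1.93 Å. The forecast of 2.15 Å for C5-C6 is 0.22 Å longer than the calculated value. For scale, each of them ends as an ordinary single bond, with C9-C4 measuring 1.57 Å at the product end of the path and C5-C6 measuring 1.57 Å.

Lengths are one measure; how far has the bonding itself come? A word on definitions: bond orders are Wiberg bond orders in the IAO basis and charges are IAO charges, at B3LYP-D3(BJ)/def2-SVP. By that measure C9-C4 has made 26% of its change in bond order at the transition state, and C5-C6 has made 56% of its change in bond order. You can also ask for the mean: on average the two forming bonds stand at 41% of their change in bond order. On the place of the saddle point along the way, the blind forecast that the transition state would be central holds: the transition state is central.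

What does reaching this geometry cost each molecule? Before any energy, the convention: energies are given in electronic energy at ωB97M-V/def2-TZVP//B3LYP-D3(BJ)/def2-SVP in the gas phase, unless something else is named, and a barrier is counted from the separated molecules. Splitting the climb into its parts, the 18.1 kcal/mol of electronic energy to distort partner A, the 18.5 kcal/mol of electronic energy to distort partner B and the electronic interaction energy of -21.7 kcal/mol between them add up to the barrier of 14.9 kcal/mol in electronic energy above the separated molecules at B3LYP-D3(BJ)/def2-SVP in the gas phase. Does charge pass between the two on the way? It does: partner A has given up 0.15 e of charge at the transition state.

On the far side of the saddle point the bicyclic product comes with a reaction energy of -23.0 kcal/mol in electronic energy between the separate, relaxed molecules of the two sides at ωB97M-V/def2-TZVP//B3LYP-D3(BJ)/def2-SVP in the gas phase.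

That leaves the height of the climb at the level named in our convention. How high is it? The calculation arrives at a barrier in electronic energy above the separated molecules at ωB97M-V/def2-TZVP//B3LYP-D3(BJ)/def2-SVP in the gas phase that comes to 21.8 kcal/mol. The blind forecast of 21.0 kcal/mol for the barrier in electronic energy above the separated molecules at ωB97M-V/def2-TZVP//B3LYP-D3(BJ)/def2-SVP in the gas phase lies 0.8 kcal/mol under the calculated value and counts as a hit.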